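`COC(=O)CC[C@@:9]1([N:3](C)C)[N:7]=[N:6]1`

Start with C9-N7 and C9-N6, the two bonds that have to be broken in `COC(=O)CC[C@@:9]1([N:3](C)C)[N:7]=[N:6]1>>COC(=O)CC[C:9][N:3](C)C.[N:7]#[N:6]`. The step drawn here, read from left to right, is a loss of dinitrogen from a diazirine to a carbene.

The reactant holds a three-membered ring of one carbon and two nitrogen atoms, and the two nitrogen atoms are joined by a double bond. The ring carbon is C9, and the ring nitrogens are N7 and N6. Neither N7 nor N6 carries a hydrogen or a substituent: each has its double bond to the other nitrogen and its single bond to C9. C9 has four single bonds, two of them inside the ring. Outside the ring it bears N3 and a carbon chain. N3 is an amine nitrogen with two methyl groups on it and no hydrogen. The chain runs from C9 through two methylene groups to the carbonyl carbon of a methyl ester group. No formal charge is drawn on any atom.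

No new bond has to be made between two separate atoms; the work of the step is in the ring. C9-N7 and C9-N6 both break in this one step, and one molecule becomes two. N7-N6 is drawn as a double bond in the ring and as a triple bond in the product. A single line joins C9 and N3 on both sides of the drawing. What is new on the right is free dinitrogen, and a C9 that bears two bonds, one to N3 and one to the chain, with no hydrogen on it and no charge drawn. The chain, the ester group and the two methyl groups are drawn alike on both sides.

Both barriers count from the reactant at its lowest located minimum, at B3LYP-D3(BJ)/def2-SVP, with geometries and harmonic frequencies of that level, as an ideal gas at 298.15 K and 1 atm; in this class one molecule passes through the saddle point. The Gibbs free energy of activation is the electronic barrier plus the changes in zero-point energy and thermal enthalpy, plus the entropy term, which is minus the temperature times the change in entropy. A correction of -3.3 kcal/mol leads from 20.3 kcal/mol in electronic energy to 17.0 kcal/mol in free energy. By itself the entropy term is -1.7 kcal/mol: on one molecule's way to the saddle point, translation and nearly all rotation stay as they were. Over 53 counted reactions of the class: a median of -2.1 kcal/mol, -2.8 kcal/mol to -1.3 kcal/mol for four in five; here it lies under that range. A margin of 0.8 kcal/mol around the electronic barrier less 2.1 kcal/mol took in at least four in five of these reactions: keep it for a further reaction. Here: 18.2 kcal/mol with the median correction, 17.0 kcal/mol by the calculation: 1.2 kcal/mol apart, outside the margin.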